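On my desk is this step: `c12C=CC(Oc2[cH:6][c:7](CO)[cH:11][c:2]1[O:10][C:4]([CH:9]=[CH2:3])(C)C)(C)C>>[O:10]=[C:2]1[C@H:11]([C:7](=[CH:6]C2OC(C)(C)C=CC=21)CO)[CH2:3][CH:9]=[C:4](C)C`. The step is a Claisen rearrangement of an allyl aryl ether.

The forecaster thought first of the two methyl groups on C4. It reasoned that they would make C4 a tertiary centre. That should weaken the carbon-oxygen bond to O10. The forecaster argued that positive charge could sit on C4 in the departing fragment. It also reasoned that giving up the benzene ring for a cyclohexadienone would make the step costly for the parent ether. The methyl groups were thought to bring the barrier down from that of the parent. The forecaster concluded that the transition state would be an open one, with an aryloxy-like part and an allyl-like part. It expected C4-O10 to be stretched beyond its length in the parent's transition state. It expected the forming bond C3-C11 to be long as well.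

The drawing gives the atoms to watch. In the reactant O10 links C2 of the benzene ring to C4, and C4 carries C9, with C3 as the methylene end of the double bond C3-C9. C11 is a ring carbon bearing hydrogen, bonded to C2 and to C7, and C7 carries the hydroxymethyl group. In the product C3-C11 is a new bond and C4-O10 is lost. O10-C2 rises to a double bond, so C2 is a ketone carbon. C3-C9 turns into a single bond and C9-C4 becomes a double bond.

Now for the energies: values are gas-phase electronic energy, measured from the minimum at the start of the path, unless noted. Both geometries and energies rest on OrbMol v2, which is a neural network potential. In the calculation the reactant faces a 31.4 kcal/mol barrier. The blind guess of 30.0 kcal/mol for the barrier was 1.4 kcal/mol too low. The step as a whole comes with a 2.4 kcal/mol reaction energy, from one end of the path to the other. The path started from a single initial conformer.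

Next come the bonds. Wiberg bond orders were taken from GFN2-xTB. The ring carbons show C2-C11 with a bond order of 1.20 at the saddle, C11-C7 with a bond order of 1.26 and C7-C6 with a bond order of 1.53. The three carbons C3, C9 and C4 have C3-C9 with a bond order of 1.51 and C9-C4 with a bond order of 1.38. The ketone bond appears as O10-C2 with a bond order of 1.43.

The bond that forms shows up as C3-C11 with a bond order of 0.31. Then there is C3-C11 measuring 1.57 Å at the path's product end, beside C3-C11 measuring 2.19 Å at the saddle point. The guess of 2.50 Å for C3-C11 lay 0.31 Å too long.

The bond that breaks shows up as C4-O10 with a bond order of 0.29. The calculation sets C4-O10 measuring 1.45 Å at the reactant end of the path beside C4-O10 at 2.09 Å in the transition structure. The guess of 2.40 Å for C4-O10 turned out 0.31 Å too long. The potential approximates ωB97M-V/def2-TZVPD. The energy of the saddle point was lowered by three tenths of a kcal/mol, a correction fitted to DFT on like steps.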